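Read the drawing first: `Cc1ccccc1C(=O)N(C[CH:5]=[CH2:7])c1nccc(-c2ccccc2)[c:9]1>>Cc1ccccc1C(=O)N1C[CH:5][CH2:7][c:9]2c(-c3ccccc3)ccnc21`. On the left, C9 is a pyridine carbon that bears the radical. One neighbour of C9 carries the phenyl group, and the other carries the amide nitrogen. That nitrogen also holds the ortho-tolyl acyl group and the allyl group, whose double bond joins C5 to C7, with C7 at the terminal position. C7-C9 forms, C7-C5 turns into a single bond, and the radical in the product sits on C5. The step is a closure of a six-membered ring by an aryl radical onto an allyl group.

The forecaster reasoned that an aryl radical of this kind should be very reactive because its unpaired electron would sit in an in-plane orbital with much s character. It expected a strongly exothermic closure and an early transition state with a long forming bond. Reaching the far end of the double bond should cost extra because the tether would have to bend toward the radical orbital. The forecaster thought that the amide nitrogen would prefer planarity and that the acyl group would restrict rotation. It assumed that the ring constraint would shorten the forming bond slightly. It concluded with one figure for the barrier and one for C7-C9 in the transition state.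

Now the structures themselves. The reactant has C7-C5 at 1.32 Å at the reactant end. The optimised saddle point has a C7-C5 length of 1.34 Å at the saddle point and C7-C9 measuring 2.35 Å at the saddle. On the forming bond, the guess of 2.30 Å for C7-C9 turned out 0.05 Å too short. The product has C7-C9 of length 1.51 Å at the path's product end and C7-C5 measuring 1.49 Å at the end of the path.

Next come the energies, and a word on what they are: the zero is the minimum on the reactant side, with gas-phase electronic energy. Energies and geometries are those of OrbMol v2, which is a neural network potential. For this step the computation shows a barrier of 4.4 kcal/mol. The blind guess of 8.0 kcal/mol for the barrier proved 3.6 kcal/mol too high. The overall balance of the step is a reaction energy of -39.4 kcal/mol, from one end of the path to the other. The path was followed from one starting conformer. The potential was built to copy ωB97M-V/def2-TZVPD.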